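Two bonds have to be made in `COC[N:5]=[N+:9]=[N-:1].COC(=O)OC[C:8]#[CH:4]>>COC[n:5]1[n:9][n:1][cH:4][c:8]1COC(=O)OC`: N5-C8 and N1-C4. No bond is drawn as breaking. N5 is the azide nitrogen that carries the methoxymethyl group, N9 is the central nitrogen with the formal positive charge, and N1 is the terminal nitrogen with the formal negative charge. In the other reactant, C4 is the alkyne carbon that bears hydrogen, and C8 is the alkyne carbon joined to the methylene group of the carbonate.

As drawn, from left to right, this step is a 1,3-dipolar cycloaddition of an azide to an alkyne.

The product side comes next. `COC[n:5]1[n:9][n:1][cH:4][c:8]1COC(=O)OC` has one ring of five atoms, in the sequence N5, N9, N1, C4, C8, closed by the two new bonds. N5 keeps the methoxymethyl group and C8 keeps the methylene group with the carbonate, so the two substituents stand on neighbouring ring atoms, joined by the new bond N5-C8. C4 stands next to N1 and keeps its hydrogen. N5-N9, N9-N1 and C8-C4 remain in place as links of the ring, each drawn differently from the way it is drawn in the reactants.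

The drawings give the two ends, and what lies between them has to come from the calculation. For the energies below, unless the sentence names something else, read every energy as electronic energy at B3LYP-D3(BJ)/def2-SVP in the gas phase and every barrier as measured from the complex of the two partners. For the bonds, by bond order is meant the Wiberg bond order in the IAO basis.

How far apart are N5 and C8, and N1 and C4, at a point near the start of the stretch in which the bonds change? On the computed path, the point at 3% of the stretch of the path in which the bonds change has an electronic energy at B3LYP-D3(BJ)/def2-SVP in the gas phase of 12.2 kcal/mol above the complex of the two partners, with 2.47 Å for N5-C8 (bond order 0.07), 2.49 Å for N1-C4 (0.08).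

Where does the transition state lie? In the calculation, the transition state is reached at 32% of the stretch of the path in which the bonds change. Judged by how far the bond changes have come at the transition state, 23% on average (under 40% early, over 60% late), the transition state is early; the per cent of the stretch says where it lies on the way, which is another measure.

How high is the transition state above the complex of the two partners? The calculation finds a barrier that comes to 19.0 kcal/mol in electronic energy above the complex of the two partners at B3LYP-D3(BJ)/def2-SVP in the gas phase. Beside it stands a barrier that comes to 22.2 kcal/mol in electronic energy above the complex of the two partners at ωB97M-V/def2-TZVP//B3LYP-D3(BJ)/def2-SVP in the gas phase. Along the path the bonds change in one stage.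

What do N5-C8 and N1-C4 look like at a point in the last part of the stretch? On the computed path, the point at 77% of the stretch of the path in which the bonds change has an electronic energy at B3LYP-D3(BJ)/def2-SVP in the gas phase of 21.1 kcal/mol below the complex of the two partners, with 1.73 Å for N5-C8 (bond order 0.89), 1.58 Å for N1-C4 (1.03). At 77% of that stretch the path is not yet at its end: the energy there lies 45.1 kcal/mol above the minimum at the product end of the path. The whole step has a -66.2 kcal/mol reaction energy in electronic energy between the minima at the two ends of the path at B3LYP-D3(BJ)/def2-SVP in the gas phase.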